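Which groups sit on the reacting atoms in `O[C@@H]1C(c2c([C@@H](C)C1)c([c:1](cc2)[C:8](=[CH2:2])CO)C)=O.C1CCCC[CH:7]1>>[c:1]1(ccc2C([C@@H](O)C[C@@H](c2c1C)C)=O)[C:8]([CH2:2][CH:7]1CCCCC1)CO`? C8 bears the aryl ring through C1 and a hydroxymethyl group, and its double bond runs to C2, a methylene carbon with no other substituent. On the ring, a methyl group sits next to C1. C7 is the radical carbon of the cyclohexyl ring.

Which bonds change? C2-C7 forms as a new bond, and C2-C8 becomes a single bond. In the product C8 carries the unpaired electron. As drawn, the step is an attack of a carbon radical at the unsubstituted end of a vinyl arene.

What would one expect from these structures? The forecaster reasoned that trading a pi bond for a sigma bond should release energy. The cyclohexyl radical was thought to be nucleophilic. The ketone para to C1 should lower the alkene's empty orbital and give a polar assist. The forecaster pictured an early transition state with a long forming bond. It reasoned that weak dispersion attraction between the partners should offset part of the intrinsic cost. The methyl group next to C1 should twist the alkene out of the ring plane. The forecaster reasoned that this twist would limit benzylic stabilisation of the radical at C8. It argued that lost alkene conjugation should offset that partial stabilisation.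

How high does the barrier lie? Here the measure is gas-phase electronic energy, from the separated molecules, unless noted. Both geometries and energies were produced by OrbMol v2 (a neural network potential). The calculation gives a 7.2 kcal/mol barrier above the separate molecules, in electronic energy. Concerning the barrier, the blind forecast of 5.0 kcal/mol for the barrier in electronic energy above the separated molecules lay 2.2 kcal/mol too low. The path was followed from one starting conformer.

What does the kind of energy do to that number? The treatment of low modes after Grimme gives each vibration an entropy between that of a harmonic oscillator and that of a free rotor, the softer the vibration the closer to the rotor, and it leaves zero-point energy and enthalpy harmonic. Free energy (298 K and 1 atm, low modes treated after Grimme) instead of electronic energy raises the barrier measured from the separated molecules by 16.3 kcal/mol. The step then faces a 23.5 kcal/mol barrier above the separated molecules, in free energy.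

From where is the barrier counted? Counting from the two partners' complex instead of the separate molecules puts 5.9 kcal/mol on the electronic barrier. The same saddle point carries a 13.1 kcal/mol barrier above the two partners' complex, in electronic energy. Beside it stands a 16.0 kcal/mol barrier above the partners' complex, in free energy.

Where does the step go? It has a reaction energy of -20.1 kcal/mol from the first minimum to the last (counted from the reactants' complex, not from the separate molecules), in electronic energy. It also has a reaction energy of -26.0 kcal/mol between the separate, relaxed molecules of the two sides, in electronic energy. The blind guess of -26.0 kcal/mol for the reaction energy in electronic energy between the separated, relaxed molecules of both sides turned out right to the printed digit. The potential was built to copy ωB97M-V/def2-TZVPD. A shift fitted to DFT on steps of this kind raised the energy of the separated reactants by four tenths of a kcal/mol.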